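Start with what sits around the reacting atoms. In `C[CH:5]=O` the carbonyl carbon C5 carries a methyl group, the double-bonded oxygen and the hydrogen H5. In `C/[CH:3]=[CH:8]/N` the double bond C8-C3 has a methyl group on C3 and an amino group on C8. The product `C[C:5](=O)[CH:3](C)[CH2:8]N` shows where everything goes. C5-H5 breaks. C5-C3 forms, which puts the acetyl group on the carbon that already bears the methyl group. H5-C8 forms, which places the hydrogen next to nitrogen. C8-C3 drops to a single bond. At the saddle point the four reacting atoms, C5, H5, C8 and C3, form a ring of four atoms.

The saddle point and the minima on both sides were optimised at B3LYP-D3(BJ)/def2-SVP in the gas phase. Any other level is a single point on those structures. Two things are open for a chemist who wants to quote a barrier for this step. How high is it? How much does the number move when the level named beside it changes?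

A word on bookkeeping comes before any energy: barriers are counted from the separated molecules; unless something else is named they are given in electronic energy, in the gas phase, at B3LYP-D3(BJ)/def2-SVP.

The shifts come ahead of the barriers. One change is to take the dispersion term away while keeping everything else, and the calculation finds that at B3LYP-D3(BJ)/def2-SVP, in electronic energy, the D3(BJ) dispersion term lowers the barrier, counted from the separated molecules, by 5.4 kcal/mol. The other change is to this same set of structures at a different level, and here the calculation finds that, set against B3LYP-D3(BJ)/def2-SVP, M06-2X/def2-TZVP//B3LYP-D3(BJ)/def2-SVP raises the barrier, counted from the separated molecules, by 4.5 kcal/mol, both in electronic energy in the gas phase.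

Now the barriers themselves. For the level of the geometry, the calculation gives a barrier of 37.1 kcal/mol in electronic energy above the separated molecules at B3LYP-D3(BJ)/def2-SVP in the gas phase. For the dispersion-free variant it gives a barrier of 42.6 kcal/mol in electronic energy above the separated molecules at B3LYP/def2-SVP//B3LYP-D3(BJ)/def2-SVP in the gas phase. For the remaining level it gives a barrier of 41.7 kcal/mol in electronic energy above the separated molecules at M06-2X/def2-TZVP//B3LYP-D3(BJ)/def2-SVP in the gas phase.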